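`CO[C:3]1=[CH:8][C@H:2](C)[C:9](=O)[O:7][CH2:5]1>>CO[C:3](/[CH:8]=[CH:2]\C)=[CH2:5].O=[C:9]=[O:7]`

`C[C@@H:2]1[CH:8]=[C:3](C(F)(F)F)[CH2:5][O:7][C:9]1=O>>C/[CH:2]=[CH:8]\[C:3](C(F)(F)F)=[CH2:5].O=[C:9]=[O:7]`

The two reactions shown share their class: either one, taken from left to right as drawn, is a retro-hetero-Diels-Alder loss of carbon dioxide from a 3,6-dihydro-2-pyranone to a diene.

The methoxy member and the trifluoromethyl member share their ring, a methyl group on C2, a carbonyl oxygen on C9 and one of their products, carbon dioxide. On the left-hand side of each reaction stands one molecule, a six-membered ring of five carbons and one oxygen, running C2, C9, O7, C5, C3, C8. On the right-hand side stand two molecules: an open-chain diene running C5, C3, C8, C2, and carbon dioxide, which holds C9 and O7. Two ring bonds break: C2-C9 is lost, and C5-O7 is lost. C2-C8 rises to a double bond, C3-C5 rises to a double bond, and O7-C9 rises to a double bond. C8-C3 drops to a single bond. The one group that changes from member to member stands on C3: a methoxy group in the methoxy member, a trifluoromethyl group in the trifluoromethyl member. C3 is itself an atom whose bonds change. On the left-hand side the group sits on this ring carbon, next to C5 and C8. On the right-hand side it sits on the same carbon, an inner atom of the diene.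

The reaction energies compared are electronic ones, from the single level B3LYP-D3(BJ)/def2-SVP; a difference of 1.0 kcal/mol or less is too close to call; above that, the lower reaction energy is the more negative or less positive one; the four numbers rest on the structures optimised in the gas phase; one definition serves both members: right-hand side less left-hand side, taken between the separate, relaxed molecules of the two sides.

Taken in the gas phase, the reaction energy is 0.9 kcal/mol in the methoxy member's case and 3.4 kcal/mol in the trifluoromethyl member's; the methoxy member's reaction energy is the lower of the two, by 2.5 kcal/mol.

The reaction energies in a conductor-like polarizable continuum model of acetonitrile are 4.1 kcal/mol (the methoxy member) and 6.6 kcal/mol (the trifluoromethyl member): a difference of 2.5 kcal/mol, and the methoxy member lies lower.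

The trifluoromethyl member's reaction energy less the methoxy member's equals the energy of an exchange on paper, in which the trifluoromethyl member's reaction runs forwards and the methoxy member's backwards.

From the gas phase to the conductor-like model of acetonitrile, +3.2 kcal/mol is the shift of the methoxy member's reaction energy and +3.2 kcal/mol that of the trifluoromethyl member's: the difference stays at +2.5 kcal/mol, the same to the tenth.

In this class, where 300 pairs of 247 reactions are counted, 0.5 kcal/mol is the median size of a difference's change, 3.2 kcal/mol that of a reaction energy's shift; in eight pairs out of ten the change is 1.0 kcal/mol or less; a lower member can be named in the gas phase in 215 pairs: in the conductor-like model of acetonitrile the same member is lower in 198, the other in 1, and the call is too close in 16; this pair is part of that count.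

For one more pair from the class, take the difference in the conductor-like model of acetonitrile to be its value in the gas phase: within 1.0 kcal/mol of that value eight times out of ten; the ranking is kept in 198 of 215 ranked pairs; single reaction energies are shifted at least twice as much, 3.2 kcal/mol against 0.5 kcal/mol in the median; the accuracy of the continuum model is not what these counts test.

In this pair the difference is the same to the tenth at both settings, within the rule's 1.0 kcal/mol; and the methoxy member keeps the lower reaction energy from the gas phase to the conductor-like model of acetonitrile.

How often such an estimate holds was counted on some computed cases of the class; for further cases it may hold less often.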